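`COC(=O)CN1[CH2:3][CH:8]=[CH:4][CH2:1]1`

A: Start with the groups. The ring nitrogen carries a methylene that bears the methyl ester group, and the same nitrogen is bonded to C3 and C1. The reaction as drawn is `COC(=O)CN1[CH2:3][CH:8]=[CH:4][CH2:1]1>>COC(=O)Cn1[cH:3][cH:8][cH:4][cH:1]1.[H][H]`.

B: What stands on C3 and C1 themselves, and what stands next to them?

A: Each is a methylene carbon: C3 carries H3 and one further hydrogen, and C1 carries H1 and one further hydrogen. C3 is bonded to C8 and C1 is bonded to C4, and C8 and C4 share the one double bond of the ring.

B: How large is that ring, and what is in it?

A: It has five members, the nitrogen and four carbons. The ester group stands outside it, one methylene away from the nitrogen.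

B: Which bonds must change to reach the right-hand side?

A: Two bonds break, H3-C3 and C1-H1, and one bond forms, H3-H1. H3 and H1 leave the ring as one molecule of hydrogen, and C3 and C1 each keep one hydrogen.

B: And the carbon frame, once those two hydrogens are gone?

A: C3-C8 rises to a double bond, C4-C1 rises to a double bond, and C8-C4 drops to a single bond. The product ring is a pyrrole, with one hydrogen on each of its four carbons.

B: Does the ester arm take part in any of this?

A: As drawn, the arm stands on the nitrogen on both sides of the arrow, with the same atoms in the same order.

B: So one step takes the ring on the left to the pyrrole and hydrogen on the right?

A: Yes, one step with one transition state.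

B: How high is it?

A: Each number in a solvent rests on single points at the gas-phase geometries, in electronic energy at B3LYP-D3(BJ)/def2-SVP, and is set against the gas phase; the barrier is counted from the minimum at the reactant end of the path; up to 0.5 kcal/mol counts as about the same.

B: The calculation gives this step a barrier of 47.9 kcal/mol in the gas phase.

A: In acetonitrile the conductor-like model lowers the barrier by 1.4 kcal/mol and SMD lowers it by 1.6 kcal/mol.

B: In toluene the conductor-like model lowers the barrier by 0.8 kcal/mol and SMD lowers it by 0.6 kcal/mol.

A: Of the two solvents in the conductor-like model, acetonitrile gives the lower barrier, by 0.6 kcal/mol.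

B: By charge is meant the IAO charge.

A: The named atoms are the ring carbons C3, C8, C4 and C1 and the hydrogens H3 and H1: H3-C3 and C1-H1 break, H3-H1 forms, C3-C8 and C4-C1 rise to double bonds, and C8-C4 drops to a single bond.

B: Signs aside, the named atoms bear 0.27 e less charge at the transition state than at the reactant end of the path.

A: Of every 100 steps computed alike whose named atoms bear over 0.10 e less charge, signs aside, at the transition state, acetonitrile in the conductor-like model lowers the barrier in 31, leaves it about the same in 35 and raises it in 34: this step is one of the 31 with the lower barrier; in SMD acetonitrile lowers this step's barrier.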